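In `C[C:7](=[CH2:6])[C:2](F)=[CH2:3].[CH2:4]=[O:1]>>C[C:7]1=[C:2](F)[CH2:3][CH2:4][O:1][CH2:6]1`, the two inner diene carbons carry the substituents: C2 bears a fluorine atom and C7 a methyl group. The step drawn here, read from left to right, is a hetero-Diels-Alder reaction of a diene with a heterodienophile. The diene `[CH2:6]=[C:7](C)[C:2](=[CH2:3])F` ends in two unsubstituted methylene carbons, C3 bonded to C2 and C6 bonded to C7. Formaldehyde `[CH2:4]=[O:1]` offers a methylene carbon, C4, doubly bonded to an oxygen, O1, that carries no substituent. Two bonds form: C3-C4 joins one diene end to the carbonyl carbon, and C6-O1 joins the other end to the oxygen. C4-O1 drops to a single bond. C3-C2 and C7-C6 each drop to a single bond, and C2-C7 rises to a double bond. The product `C[C:7]1=[C:2](F)[CH2:3][CH2:4][O:1][CH2:6]1` contains a new six-membered ring of five carbons and one oxygen, in which O1 now bears C4 and C6.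

Measured from the separated molecules, the two barriers share one level, B3LYP-D3(BJ)/def2-SVP in the gas phase, which also gave geometries and harmonic frequencies; in this class two molecules meet at the saddle point. At absolute zero the vibrations still hold energy, the zero-point energy; its change up to the saddle point corrects the electronic barrier. This step has an electronic barrier of 16.6 kcal/mol; with zero-point energy it stands at 19.0 kcal/mol: a correction of +2.4 kcal/mol. 630 steps counted for the class: a median correction of +2.0 kcal/mol, four in five between +1.4 kcal/mol and +2.5 kcal/mol; this step's correction lies inside that range. The rule to carry over: electronic barrier plus 2.0 kcal/mol gives the barrier with zero-point energy, within 0.6 kcal/mol for at least four in five counted steps. Here: 18.6 kcal/mol by the sum, 19.0 kcal/mol by the calculation: 0.4 kcal/mol apart, inside the margin.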